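`C[S@:3](=[O:1])[CH2:7][CH2:8]c1cccc(Cl)c1`

What happens to the bonds H8-O1, H8-C8 and C7-S3 in `C[S@:3](=[O:1])[CH2:7][CH2:8]c1cccc(Cl)c1>>C[S:3][OH:1].Clc1cccc([CH:8]=[CH2:7])c1`, and how high is the barrier of this step?

The step drawn here, read from left to right, is a sulfoxide syn elimination.

Start with the reactant, `C[S@:3](=[O:1])[CH2:7][CH2:8]c1cccc(Cl)c1`, a single neutral molecule with no formal charge drawn on any atom. Its sulfur, S3, bears three groups: a methyl group, the oxygen O1, drawn with a double bond, and the carbon C7. S3 is drawn as a stereocentre. C7 is a methylene carbon joined to C8, and C8 is a second methylene carbon. C8 carries H8, one further hydrogen and a six-membered benzene ring. On that ring a chlorine stands meta to the two-carbon chain.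

Now read the five reacting atoms in the drawn reactant. They make one unbranched chain, running O1, S3, C7, C8, H8. The methyl group on S3 and the chlorine on the ring keep their bonds on both sides of the arrow, and the ring stays bonded to C8.

Two bonds break. H8-C8 is a carbon-hydrogen bond on the carbon that bears the ring, and C7-S3 is the one link between the sulfur and the two-carbon chain. The left side holds one molecule and the right side holds two. H8-O1 is the one new bond, and it stands in `C[S:3][OH:1]`, where S3 now bears the methyl group and O1 alone. S3-O1 drops to a single bond, and C8-C7 rises to a double bond in `[CH2:7]=[CH:8]c1cccc(Cl)c1`, where C7 is a methylene end and C8 bears the ring and one hydrogen.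

Counted from the reactant at its lowest located minimum; in this class one molecule passes through the saddle point; all at B3LYP-D3(BJ)/def2-SVP, geometries and harmonic frequencies too, as an ideal gas at 298.15 K and 1 atm. From electronic to Gibbs free energy a barrier adds three changes: zero-point energy, thermal enthalpy, and entropy times minus the temperature. In electronic energy 23.5 kcal/mol, in free energy 19.0 kcal/mol: this reaction's correction comes to -4.5 kcal/mol. The entropy term alone comes to -0.4 kcal/mol: a single molecule keeps its translation and nearly all its rotation on the way to the saddle point. 66 reactions of the class are counted: their median correction is -4.0 kcal/mol, and four of five run from -4.8 kcal/mol to -3.1 kcal/mol; here it lies inside that range. For a further reaction of the class: its electronic barrier less 4.0 kcal/mol, margin 0.9 kcal/mol: enough in at least four of five counted reactions. For this reaction the median correction gives 19.5 kcal/mol, the computed barrier 19.0 kcal/mol: a gap of 0.5 kcal/mol, inside the margin. On the same geometries the more reliable ωB97M-V/def2-TZVP gives this step an electronic barrier of 33.8 kcal/mol.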